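We start at the reactant end of the path and put both molecules on the board: `COC(=O)[C:6](C(C)=O)=[N+:7]=[N-:8].C/[CH:1]=[CH:9]\[N+](=O)[O-]>>COC(=O)[C@@:6]1(C(C)=O)[N:7]=[N:8][C@@H:1](C)[C@H:9]1[N+](=O)[O-]`. Let us read the left-hand molecule first. C6 carries the methyl ester group and the acetyl group, and it is joined to N7, which in turn is joined to the terminal nitrogen N8. N7 bears the formal positive charge and N8 the formal negative charge. The right-hand molecule is an alkene with two doubly bonded carbons, C1 and C9. C1 carries a methyl group and one hydrogen, and C9 carries the nitro group and one hydrogen.

The step drawn here, read from left to right, is a 1,3-dipolar cycloaddition of a diazo compound to an alkene.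

Now we take our time over what the drawing asks for. C6-C9 forms, and N8-C1 forms. C6-N7 drops to a single bond, and C9-C1 drops to a single bond. N7-N8 is drawn double on both sides. In the drawn product, C6, N7, N8, C1 and C9 make a ring of five atoms. The ester and acetyl groups remain on C6, the nitro group on C9 and the methyl group on C1.

The drawing stops there, and the energies and distances are still open for us. We fix our terms at the board. Unless something else is named, an energy here is an electronic energy at B3LYP-D3(BJ)/def2-SVP in the gas phase and a barrier is counted from the complex of the two partners. The bond orders are of Wiberg's kind, in the IAO basis and the charges are IAO charges.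

The atoms to watch are C6 and C9, and N8 and C1. At 2% of the stretch of the path in which the bonds change, the electronic energy at B3LYP-D3(BJ)/def2-SVP in the gas phase is 10.6 kcal/mol above the complex of the two partners, with C6-C9 at 2.69 Å (bond order 0.04), N8-C1 at 2.47 Å (0.07).

How high is the barrier on this path? The calculation gives a 26.3 kcal/mol barrier at B3LYP-D3(BJ)/def2-SVP in the gas phase, in electronic energy, above the complex of the two partners and a 28.3 kcal/mol barrier at ωB97M-V/def2-TZVP//B3LYP-D3(BJ)/def2-SVP in the gas phase, in electronic energy, above the complex of the two partners.

Where does the transition state lie? The transition state comes at 52% of the stretch of the path in which the bonds change. The two forming bonds have made 45% of their change in bond order at the transition state, on average: by that measure (under 40% early, over 60% late) it is central; where it lies on the way, in per cent of the stretch, is another measure. The path runs in one stage.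

How far apart do C6 and C9 stand now, and N8 and C1? At 96% of the stretch of the path in which the bonds change, the electronic energy at B3LYP-D3(BJ)/def2-SVP in the gas phase is 4.2 kcal/mol above the complex of the two partners, with C6-C9 at 1.71 Å (bond order 0.85), N8-C1 at 1.54 Å (0.93). At 96% of that stretch the path is not yet at its end: the energy there lies 6.2 kcal/mol above the minimum at the product end of the path. In the calculation, the step has a reaction energy of -2.0 kcal/mol at B3LYP-D3(BJ)/def2-SVP in the gas phase, in electronic energy, between the minima at the two ends of the path. With the geometries unchanged, a better level, ωB97M-V/def2-TZVP, gives this step a reaction energy of -10.3 kcal/mol.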